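The reactant end of the path holds two molecules, the alkene `C[C:8](C(F)(F)F)=[CH2:3]` and the peracid `O=[N+]([O-])c1cccc([C:10](=[O:1])[O:2][OH:7])c1`, with every bond still as drawn there. The step as a whole is `C[C:8](C(F)(F)F)=[CH2:3].O=[N+]([O-])c1cccc([C:10](=[O:1])[O:2][OH:7])c1>>C[C@@:8]1(C(F)(F)F)[CH2:3][O:7]1.O=[N+]([O-])c1cccc([C:10]([OH:1])=[O:2])c1`. As drawn, from left to right, this step is an epoxidation of an alkene by a peracid (the Prilezhaev reaction).

In the alkene, C8 carries a methyl group and the trifluoromethyl group, and a double bond joins it to the methylene end C3. In the peracid, C10 stands on the benzene ring and holds the carbonyl oxygen O1 and the single-bonded O2; O2 is joined to O7, and O7 carries H7. A nitro group stands on the same ring.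

Comparing the two sides of the drawing, O7 passes from the peracid to the alkene. C3-O7 and C8-O7 form, and O7-O2 breaks. H7 moves too: O7-H7 breaks and H7-O1 forms. In the same step C3-C8 drops to a single bond, C10-O1 drops to a single bond and O2-C10 rises to a double bond. The ring in `C[C@@]1(C(F)(F)F)CO1` has three members, and the other molecule that comes out is the acid `O=C(O)c1cccc([N+](=O)[O-])c1`.

To follow the path, energies and bonds need a common measure: energies are given in electronic energy at B3LYP-D3(BJ)/def2-SVP in the gas phase, unless something else is named, and a barrier is counted from the complex of the two partners. Likewise, charges are IAO charges and bond orders are Wiberg bond orders in the IAO basis.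

How far is O7 from C3 and C8 on the climb, how far from O2 and H7, and how high is the energy there? 27% into the stretch of the path in which the bonds change, the electronic energy at B3LYP-D3(BJ)/def2-SVP in the gas phase stands at 18.7 kcal/mol above the complex of the two partners; C3-O7 is 2.21 Å long (bond order 0.18), C8-O7 is 2.17 Å long (0.17), H7-O1 is 1.62 Å long (0.14), O7-H7 is 1.01 Å long (0.71), O7-O2 is 1.68 Å long (0.71).

How high is the barrier that this transfer of O7 has to pass? The calculation gives a barrier of 21.4 kcal/mol in electronic energy above the complex of the two partners at B3LYP-D3(BJ)/def2-SVP in the gas phase. Beside it stands a barrier of 29.8 kcal/mol in electronic energy above the complex of the two partners at ωB97M-V/def2-TZVP//B3LYP-D3(BJ)/def2-SVP in the gas phase.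

Where on the way does the transition state lie? The transition state lies at 44% of the stretch of the path in which the bonds change. Judged by how far the bond changes have come at the transition state, 30% on average (under 40% early, over 60% late), the transition state is early; the per cent of the stretch says where it lies on the way, which is another measure.

Do the bonds change together or one after the other? Along the path C3-O7 and C8-O7 change together, and along the path H7-O1 and O7-H7 change together. Along the path O7-O2 changes before H7-O1, and along the path O7-O2 changes before O7-H7. The path has a single stage.

Which bonds have come further at the transition state, those from O7 to C3, C8 and O2, or H7-O1? At the transition state, H7-O1 is less advanced than C3-O7, and C8-O7 is further along than H7-O1 at the transition state. O7-O2 is further along than H7-O1 at the transition state.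

The atoms to look at next are H7, O1, O7 and O2. 96% into the stretch of the path in which the bonds change, the electronic energy at B3LYP-D3(BJ)/def2-SVP in the gas phase stands at 25.2 kcal/mol below the complex of the two partners; C3-O7 is 1.61 Å long (bond order 0.87), C8-O7 is 1.60 Å long (0.82), H7-O1 is 1.00 Å long (0.70), O7-H7 is 1.60 Å long (0.15), O7-O2 is 2.26 Å long (0.03). The point at 96% of that stretch is not the path's end: its energy stands 29.4 kcal/mol above the minimum at the product end of the path. The step comes with a reaction energy of -54.6 kcal/mol in electronic energy between the minima at the two ends of the path at B3LYP-D3(BJ)/def2-SVP in the gas phase.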